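Which bonds have to be made and broken in `C[C@H:6]1[C:1](=[O:3])[CH2:9][CH:5]=[C:2]1c1ccc(Cl)cc1>>C/[CH:6]=[C:2](\c1ccc(Cl)cc1)[CH:5]=[CH2:9].[C-:1]#[O+:3]`? Two bonds break, C6-C1 and C9-C1, and both of them end at the carbonyl carbon C1. The step drawn here, read from left to right, is a cheletropic loss of carbon monoxide from a cyclic ketone to a diene.

What do you have on the left? A single ketone with a five-membered ring, whose atoms read C1, C9, C5, C2, C6 in order, with O3 double-bonded to C1. C2 and C5 share the ring's carbon-carbon double bond. C9 is a methylene carbon, and C5 holds one hydrogen. C2 carries a para-chlorophenyl group, and C6 carries a methyl group and one hydrogen and is a stereocentre.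

And on the right? Two molecules. One is carbon monoxide, made of C1 and O3, with C1-O3 drawn as a triple bond. The other is an open-chain diene whose carbon chain reads C9, C5, C2, C6. Does a bond form between atoms that were apart? None does. Between neighbours, C6-C2 rises to a double bond, C5-C9 rises to a double bond, and C2-C5 drops to a single bond. You now see C9 as a methylene end, and across C6-C2 the methyl and the para-chlorophenyl group are drawn cis.

The energies are electronic, in the gas phase; by reaction energy is meant the difference between the separate, relaxed molecules of the two sides; the geometries come from B3LYP-D3(BJ)/def2-SVP and stay the same at both levels. From B3LYP-D3(BJ)/def2-SVP to ωB97M-V/def2-TZVP this step's reaction energy goes from 30.5 kcal/mol to 25.1 kcal/mol; that is a shift of -5.4 kcal/mol. Over 454 counted steps of this class, the median shift is -4.6 kcal/mol and eight of ten fall between -6.5 kcal/mol and -3.4 kcal/mol; this step, one of those counted, lies inside that span. Given a further step of the class, take 4.6 kcal/mol off its reaction energy at B3LYP-D3(BJ)/def2-SVP to estimate the one at ωB97M-V/def2-TZVP, allowing 1.9 kcal/mol, as far as that span reaches from the median; it is the shift's spread that the margin measures: how near either level comes to the true value is another matter. For this step the rule yields 30.5 kcal/mol less 4.6 kcal/mol, that is 25.9 kcal/mol, against 25.1 kcal/mol at ωB97M-V/def2-TZVP, 0.8 kcal/mol away, inside the margin.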